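`Fc1cccc([C:5]#[N+:4][O-:2])c1.COC(=O)[C:9]#[C:7]C(F)(F)F`

C5-C7 and O2-C9: are these the bonds you have to make, and does any bond have to break, in `Fc1cccc([C:5]#[N+:4][O-:2])c1.COC(=O)[C:9]#[C:7]C(F)(F)F>>COC(=O)[c:9]1[o:2][n:4][c:5](-c2cccc(F)c2)[c:7]1C(F)(F)F`? The step drawn here, read from left to right, is a 1,3-dipolar cycloaddition of a nitrile oxide to an alkyne. Those two bonds form, and no bond breaks. What are the molecules? On the left you have `[O-:2][N+:4]#[C:5]c1cccc(F)c1`, the nitrile oxide, a chain of three atoms in which C5 is drawn triple-bonded to N4 and N4 carries O2, with a formal positive charge on N4 and a formal negative charge on O2. C5 also carries a phenyl ring with a fluorine meta to it. The partner, `COC(=O)[C:9]#[C:7]C(F)(F)F`, is an alkyne with its triple bond between C7 and C9. What sits on those two carbons? C7 bears a trifluoromethyl group, and C9 bears a methyl ester group, attached through its carbonyl carbon. Which end of the alkyne takes which end of the nitrile oxide? The carbon with the trifluoromethyl group takes the carbon with the aryl ring, and the carbon with the ester group takes the oxygen. At the saddle point the reacting atoms form a ring of five atoms. Now look at the product, `COC(=O)[c:9]1[o:2][n:4][c:5](-c2cccc(F)c2)[c:7]1C(F)(F)F`, an isoxazole. You will see C5-N4 drawn as a double bond there, and C7-C9 drawn as a double bond as well, with no formal charge left on N4 or O2. The zero of every barrier is the separated molecules; the geometries are those optimised in the gas phase, and a solvent model enters by single-point energies on them; the level is B3LYP-D3(BJ)/def2-SVP throughout, and the kind of energy is electronic. This step has a barrier of 5.5 kcal/mol in the gas phase and one of 6.7 kcal/mol in a conductor-like polarizable continuum model of acetonitrile, a shift of +1.2 kcal/mol with the change of medium. Looking at all 285 counted steps of this class, the same change of medium shifts the barrier by +2.0 kcal/mol in the median, and by +1.1 kcal/mol to +2.9 kcal/mol in eight of ten; this step, itself counted, lies within that span. If a further step of this class is in question, the barrier in the conductor-like model of acetonitrile is estimated as the one in the gas phase plus 2.0 kcal/mol; the margin that goes with the estimate is 0.9 kcal/mol, the span's greatest distance from the median; the margin is as wide as the shift scatters in the class and says nothing of a model's accuracy. With this step's own numbers the rule reads 5.5 kcal/mol plus 2.0 kcal/mol, or 7.5 kcal/mol, beside 6.7 kcal/mol computed in the conductor-like model of acetonitrile; the two lie 0.8 kcal/mol apart, inside the margin; the barrier in the gas phase, left as it is, lies 1.2 kcal/mol from the value computed in the conductor-like model of acetonitrile.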